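`c1ccc(/[CH:2]=[CH:5]\[CH2:4][O:3][CH:6]=[CH2:7])nc1>>c1ccc([C@@H:2]([CH2:7][CH:6]=[O:3])[CH:5]=[CH2:4])nc1`

`N#CC/[CH:2]=[CH:5]\[CH2:4][O:3][CH:6]=[CH2:7]>>N#CC[C@@H:2]([CH2:7][CH:6]=[O:3])[CH:5]=[CH2:4]`

The pair shown is made of two reactions of a single class: from left to right as drawn, a Claisen-type [3,3]-sigmatropic rearrangement of an allyl vinyl or allyl aryl ether, sulfide or amine each time.

The single change between the two structures lies on C2: the 2-pyridyl member carries a 2-pyridyl ring there, the cyanomethyl member a cyanomethyl group. On the left-hand side of each reaction stands an open-chain ether. Its O3 is bonded to C4 of an allyl unit, with a double bond between C5 and C2, and to C6 of a vinyl unit, with a double bond between C6 and C7. On the right-hand side stands an aldehyde: C6 is the carbonyl carbon, double-bonded to O3 and joined through C7 to C2, and C2 also bears a vinyl unit made of C5 and C4. In both members, the new bond C7-C2 forms and O3-C4 breaks. C6-O3 rises to a double bond, and so does C4-C5. C7-C6 drops to a single bond, and so does C5-C2. The changed group sits on C2 on both sides, directly on an atom whose bonds change. In the 2-pyridyl member, the ring carbon next to the ring nitrogen is the atom bonded to C2. In the cyanomethyl member, a methylene carbon is bonded to C2, and the cyano group is attached to that methylene carbon.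

Gas phase and electronic energy are common to the four reaction energies; which member has the lower, that is the more negative, reaction energy is said only for differences above 1.0 kcal/mol; structures are not part of the comparison: reactants and products are those optimised at B3LYP-D3(BJ)/def2-SVP for both levels; a reaction energy is, for both members, the difference between the reactant and the product, each at its lowest located minimum, left-hand side subtracted from right-hand side.

Taken at B3LYP-D3(BJ)/def2-SVP, the reaction energy is -10.5 kcal/mol in the 2-pyridyl member's case and -19.4 kcal/mol in the cyanomethyl member's: a difference of 8.9 kcal/mol, and the cyanomethyl member lies lower.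

The 2-pyridyl member has a reaction energy of -13.2 kcal/mol at ωB97M-V/def2-TZVP, the cyanomethyl member one of -19.7 kcal/mol; the two differ by 6.5 kcal/mol, with the cyanomethyl member the lower.

The difference, the cyanomethyl member's reaction energy less the 2-pyridyl member's, is what a formal exchange would cost or give: the cyanomethyl member's reaction forwards together with the 2-pyridyl member's backwards.

The step from B3LYP-D3(BJ)/def2-SVP to ωB97M-V/def2-TZVP changes the reaction energy of the 2-pyridyl member by -2.7 kcal/mol and that of the cyanomethyl member by -0.3 kcal/mol; the difference between the two changes by 2.4 kcal/mol, from -8.9 kcal/mol to -6.5 kcal/mol.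

In this class, where 1,459 pairs of 1,490 reactions are counted, 0.7 kcal/mol is the median size of a difference's change, 1.1 kcal/mol that of a reaction energy's shift; in eight pairs out of ten the change is 1.5 kcal/mol or less; of 1,071 pairs with a lower member at B3LYP-D3(BJ)/def2-SVP, that member is still the lower at ωB97M-V/def2-TZVP in 929, the other one in 1, and the call is too close in 141; this pair was itself counted.

In the case of one more pair from this class, the difference at B3LYP-D3(BJ)/def2-SVP serves as the estimate at ωB97M-V/def2-TZVP, to within 1.5 kcal/mol eight times out of ten; the lower member stays the lower in 929 of 1,071 pairs that can be ranked; single reaction energies are shifted more, but less than twice as much: 1.1 kcal/mol against 0.7 kcal/mol in the median; the accuracy of either level is not what these counts test.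

For this pair the rule is off by 2.4 kcal/mol, a miss outside the 1.5 kcal/mol that covers eight pairs in ten; at B3LYP-D3(BJ)/def2-SVP as at ωB97M-V/def2-TZVP, the lower reaction energy belongs to the cyanomethyl member.

How often such an estimate holds was counted on some computed cases of the class; for further cases it may hold less often.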